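Take the drawing and look at what sits on the reacting atoms: `COC(=O)[N-:9][N+:6](C)=[CH2:4].c1cc([C:1]#[CH:7])ccn1>>COC(=O)[N:9]1[N:6](C)[CH2:4][CH:7]=[C:1]1c1ccncc1`. As drawn, from left to right, this step is a 1,3-dipolar cycloaddition of an azomethine imine to an alkyne.

What do you find at each reacting atom on the left? N9 carries the formal negative charge and a methoxycarbonyl group. Its neighbour N6 carries the formal positive charge and a methyl group, and it is double-bonded to C4, a methylene end with two hydrogens. The second molecule is an alkyne on a pyridine ring, and you read its reacting atoms off the triple bond: C1 and C7. C7 has one hydrogen. C1 is attached to the ring carbon opposite the ring nitrogen.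

Now the right side: what is the product? It is one molecule with no formal charges, built around a five-membered ring in which the two nitrogens are neighbours. Which bonds are new? Two bonds form. C4-C7 joins the methylene end to the alkyne carbon with the hydrogen, and N9-C1 joins the nitrogen with the methoxycarbonyl group to the alkyne carbon with the pyridine ring. Is any bond gone altogether? None is. C4-N6 drops to a single bond, and you will find C7-C1, a triple bond on the left, drawn as a double bond on the right.

Only the level of the energy changes: the geometries are those of B3LYP-D3(BJ)/def2-SVP; the energies are electronic, in the gas phase; each reaction energy is taken between the separate, relaxed molecules of the two sides. This step's reaction energy reads -58.1 kcal/mol at B3LYP/def2-SVP and -66.7 kcal/mol at B3LYP-D3(BJ)/def2-SVP; the shift is -8.6 kcal/mol. Within the class, over 137 counted steps, the shift has its median at -7.9 kcal/mol; -9.4 kcal/mol to -6.8 kcal/mol holds eight of ten; among those counted, this step lies inside that span. For a further step of this class, the estimate of the reaction energy at B3LYP-D3(BJ)/def2-SVP is the value at B3LYP/def2-SVP less 7.9 kcal/mol, usually to within 1.5 kcal/mol, that span's farthest reach from its median; the margin is on the shift between the two levels alone, not on how accurate either level is. On this step: -58.1 kcal/mol less 7.9 kcal/mol gives -66.0 kcal/mol; the calculation at B3LYP-D3(BJ)/def2-SVP has -66.7 kcal/mol; the difference, 0.7 kcal/mol, is inside the margin.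

How often such an estimate holds was counted on some computed cases of the class; for further cases it may hold less often.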